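Here is the step on the board: `C([CH:5]=[O:8])[CH2:7][NH2:6]>>[H]/[N:6]=[CH:7]/C[CH2:5][OH:8]`. What strikes you at a glance? The forecaster reasoned that the geometry of the two hydrogen transfers would set the barrier.

Read the changes off the drawing with me. C5-H7 and O8-H6 form, C7-H7 and N6-H6 break, C7-N6 rises to a double bond, and C5-O8 drops to a single bond. Now count the reacting atoms C5, H7, C7, N6, H6 and O8: they form a ring of six atoms.

The forecaster judged that the move of H6 from N6 to O8 would be comfortable. The forecaster thought the move of H7 from C7 to C5 would be the awkward one, with a single methylene between the two carbons and a sharply bent contact. It reasoned that running both moves at once would force an awkward pucker of the chain. The forecaster argued that the two transfers could offer each other little help, in the mistaken belief that the loss of H6 would drain the amine lone pair that should push H7 across, when losing a proton in fact leaves nitrogen a stronger donor. It concluded that the barrier should stand well above that of a typical cyclic hydrogen shift.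

What about the look of the saddle point? The forecaster expected a step close to thermoneutral with both hydrogens roughly midway, so the transition state should be central. The forecaster reasoned that C7-H7 would be substantially stretched and that N6-H6 would be somewhat less extended, since it would break within the easier loop and O8 should be a good acceptor.

Now you turn to the calculation. Energies are given in electronic energy at ωB97M-V/def2-TZVP//B3LYP-D3(BJ)/def2-SVP in the gas phase, unless something else is named, and a barrier is counted from the minimum at the reactant end of the path. How high is the climb? With the saddle point and the minima on both sides kept as optimised at B3LYP-D3(BJ)/def2-SVP, the barrier in electronic energy above the minimum at the reactant end of the path in the gas phase comes to 54.5 kcal/mol at B3LYP-D3(BJ)/def2-SVP, 58.6 kcal/mol at M06-2X/def2-TZVP and 58.1 kcal/mol at ωB97M-V/def2-TZVP. The blind forecast of 52.0 kcal/mol for the barrier in electronic energy above the minimum at the reactant end of the path at ωB97M-V/def2-TZVP//B3LYP-D3(BJ)/def2-SVP in the gas phase was 6.1 kcal/mol too low. The step also carries a 4.7 kcal/mol reaction energy in electronic energy between the minima at the two ends of the path at ωB97M-V/def2-TZVP//B3LYP-D3(BJ)/def2-SVP in the gas phase. At this level, the step is more uphill than the forecaster's guess of close to thermoneutral.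

Next, follow H7 as it travels. On the carbon that gives it up, the path has C7-H7 at 1.11 Å at the reactant end of the path and then C7-H7 at 1.69 Å at the transition state. The forecast of 1.38 Å for C7-H7 was 0.31 Å too short. On the receiving carbon you find C5-H7 at 1.35 Å and then C5-H7 at 1.11 Å at the product end of the path.

And what of the hydrogen on nitrogen? The computed path has N6-H6 at 1.02 Å at the reactant end of the path and then N6-H6 at 1.05 Å at the transition state. The forecast of 1.22 Å for N6-H6 was 0.17 Å too long. Its new partner shows O8-H6 at 1.77 Å and then O8-H6 at 0.97 Å at the product end of the path.

One more convention for what comes next: bond orders are Wiberg bond orders in the IAO basis and charges are IAO charges, at B3LYP-D3(BJ)/def2-SVP. Look at the two hydrogens in those terms: the bond order of C5-H7 at the transition state, 0.55, is larger than that of O8-H6, 0.12, and the bond order of N6-H6 at the transition state, 0.78, is larger than that of C7-H7, 0.29. The two bonds between heavy atoms show a bond order of 1.40 for C7-N6 at the transition state and a bond order of 1.43 for C5-O8. Where does the charge go? Nitrogen has -0.56 e on N6 at the reactant end of the path and then -0.42 e on N6 at the transition state. Oxygen has -0.38 e on O8 at the reactant end of the path and then -0.57 e on O8 at the transition state.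

How does the whole event unfold? The path runs in one stage. C7-H7 has covered 70% of the way to its product bond order at the transition state, and C5-H7 has covered 59% of the way to its product bond order. N6-H6 has covered 16% of the way to its product bond order, and O8-H6 has covered 13% of the way to its product bond order. On average the four forming and breaking bonds stand at 39% of their change in bond order. The optimised structure also has a synchronicity of 0.58 at the transition state. The blind forecast that the transition state would be central does not hold: the saddle point is early.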